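What could the forecaster see? Structures, the bonds that change, the level, the medium. No number of the calculation. I start there too, with the drawing: `COc1cc[n:5]cc1.CCC[CH2:2][Cl:8]>>CCC[CH2:2][n+:5]1ccc(OC)cc1.[Cl-:8]`.

As drawn, from left to right, this step is a Menshutkin-type alkylation of an azine at nitrogen by an alkyl halide.

Partner A is `COc1cc[n:5]cc1`, which bears N5, and partner B is `CCC[CH2:2][Cl:8]`, which bears C2 and Cl8. I read the drawing. N5 is the nitrogen of a six-membered ring, and a methoxy group stands on the ring carbon opposite it. C2 is the methylene end of a butyl chain and bears Cl8. N5-C2 forms and C2-Cl8 breaks. The product carries a positive charge on N5, and Cl8 ends up as chloride.

Now the forecast. The forecaster reasoned that the methoxy group would raise the nucleophilicity of N5. It thought that an unactivated primary chloride would be a reluctant electrophile. The forecaster argued that bringing two molecules together would add an entropy cost. It guessed one figure for the barrier from these points. For the geometry the forecaster pictured a fairly symmetric saddle at the primary carbon. It expected N5-C2 to be still long and C2-Cl8 to be stretched beyond its normal length. It guessed a length for each. The forecaster reasoned that both partial bonds would be extended by comparable fractions, and that the transition state would be central.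

I turn to the calculation and commit to one question at a time. What kind of path is it? Along the path the bonds change in one stage. The saddle point has a single imaginary frequency of 417i cm-1. Of the stretching of the two forming and breaking bonds in the imaginary mode, N5-C2 makes up 46%.

I take the new bond. The calculation finds N5-C2 measuring 1.48 Å at the product end of the path. Next comes N5-C2 measuring 2.26 Å at the transition state; the forecast of 2.10 Å for N5-C2 came out 0.16 Å too short.

Now the bond that breaks. It starts from C2-Cl8 measuring 1.84 Å at the reactant end of the path. The optimised structure then has C2-Cl8 measuring 2.32 Å at the transition state. The forecast of 2.40 Å for C2-Cl8 came out 0.08 Å too long, which counts as a hit. The two partial bonds are extended less evenly than the forecaster expected, N5-C2 by the larger fraction.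

How far has each bond come? I need a measure for that: the charges are IAO charges and the bond orders are of Wiberg's kind, in the IAO basis. The structure carries an N5-C2 bond order of 0.26 at the transition state and a C2-Cl8 bond order of 0.49. N5-C2 has covered 28% of the way to its product bond order, and C2-Cl8 has covered 48% of the way to its product bond order. C2-Cl8 is further along than N5-C2 at the transition state. The two forming and breaking bonds have made 38% of their change in bond order on average at the transition state. The blind forecast that the transition state would be central does not hold: this is an early transition state.

Where does the charge go? Partner A has given up 0.21 e of charge at the transition state, and partner B has taken up 0.21 e of charge at the transition state. On the leaving atom I compare two points: a charge of -0.20 e on Cl8 at the reactant end of the path and a charge of -0.63 e on Cl8 at the transition state.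

Then the energies, and I fix the convention: unless something else is named, an energy here is a free energy (low modes after Grimme, 1 M) at B3LYP-D3(BJ)/ma-def2-SVP (with p functions on hydrogen) in a conductor-like polarizable continuum model of acetonitrile, and a barrier is counted from the separated molecules; the geometries were optimised in that medium too. What does the whole step give? I get a -17.7 kcal/mol reaction energy in free energy (low modes after Grimme, 1 M) between the separate, relaxed molecules of the two sides at B3LYP-D3(BJ)/ma-def2-SVP (with p functions on hydrogen) in a conductor-like polarizable continuum model of acetonitrile.

What does the climb cost, and who pays? The electronic distortion energy of partner B at B3LYP-D3(BJ)/ma-def2-SVP (with p functions on hydrogen) in a conductor-like polarizable continuum model of acetonitrile, 19.9 kcal/mol, is larger than that of partner A, 0.2 kcal/mol. The 0.2 kcal/mol of electronic energy to distort partner A, the 19.9 kcal/mol of electronic energy to distort partner B and the electronic interaction energy of -8.6 kcal/mol between them add up to the barrier of 11.5 kcal/mol in electronic energy above the separated molecules at B3LYP-D3(BJ)/ma-def2-SVP (with p functions on hydrogen) in a conductor-like polarizable continuum model of acetonitrile.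

One number remains. The climb comes out as a barrier of 22.0 kcal/mol in free energy (low modes after Grimme, 1 M) above the separated molecules at B3LYP-D3(BJ)/ma-def2-SVP (with p functions on hydrogen) in a conductor-like polarizable continuum model of acetonitrile; the blind forecast of 27.0 kcal/mol for the barrier in free energy (low modes after Grimme, 1 M) above the separated molecules at B3LYP-D3(BJ)/ma-def2-SVP (with p functions on hydrogen) in a conductor-like polarizable continuum model of acetonitrile came out 5.0 kcal/mol too high. For steps of this kind the more reliable ωB97M-V/def2-TZVP puts the reaction energy about 10 kcal/mol higher than B3LYP-D3(BJ)/ma-def2-SVP does, which would make it about -8 kcal/mol in free energy for this step. ωB97M-V/def2-TZVP also gives this step an electronic barrier of 18.4 kcal/mol.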